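Question: for the step `CC[C:3](=O)[O:1]/[C:2](C)=[N:5]/Cc1ccccc1>>CC[C:3](=O)[N:5](Cc1ccccc1)[C:2](C)=[O:1]`, how high is the barrier and what does the transition state look like?

The step drawn here, read from left to right, is a Mumm rearrangement.

The forecaster could see the structures, the bonds that change, the level of theory, the medium and what was asked; it could see no number of the calculation. The drawn reactant carries a propanoyl group on O1, and O1 stands on C2. C2 bears a methyl group and is double-bonded to N5, and N5 bears a benzyl group. In the product N5 bears the propanoyl group, the benzyl group and an acetyl group whose carbonyl oxygen is O1. N5-C3 forms and O1-C3 breaks. C2-O1 rises to a double bond and C2-N5 drops to a single bond. The acyl carbon C3 thus moves from oxygen to nitrogen inside one molecule.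

From these structures the forecaster reasoned that N5 had to attack C3 while the bond from C3 to O1 was released. The forecaster pictured N5, C3, O1 and C2 in a tight ring at the transition state. It reasoned that the nitrogen lone pair, the carbonyl of C3 and the bond from O1 to C3 would all have to line up within that ring. The forecaster expected that alignment to carry a penalty, and it thought the lone pair had to reach C3 from a position that the reactant did not naturally favour. The forecaster expected a driving force from the gain in conjugation in the product and from O1 leaving well as it became a carbonyl oxygen. It thought the propanoyl chain, the benzyl group and the methyl group would neither hinder nor help much. From all this the forecaster inferred a figure for the barrier.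

For the geometry, the forecaster reasoned that the exchange was nearly symmetric, a carbon-oxygen bond traded for a carbon-nitrogen bond at a tetrahedral-like carbon. It expected both bonds to be stretched to a similar degree at the saddle point. It thought N5-C3 should be the longer of the two because nitrogen was the larger partner and the reaction exothermic. It concluded that the transition state should be central.

Now to the calculation and the geometry around C3. The optimised structures hold N5-C3 measuring 1.42 Å at the product end of the path and N5-C3 measuring 1.89 Å at the transition state. The forecast of 1.95 Å for N5-C3 came out 0.06 Å too long, which counts as a hit. On the other side of C3, the path has O1-C3 measuring 1.36 Å at the reactant end of the path and O1-C3 measuring 1.73 Å at the transition state. The forecast of 1.75 Å for O1-C3 came out 0.02 Å too long, which counts as a hit.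

Next comes the height of the climb. The setting, unless another is named: electronic energy, ωB97M-V/def2-TZVP//B3LYP-D3(BJ)/def2-SVP, the gas phase, with a barrier measured from the reactant at its lowest located minimum. For the step as a whole the calculation has a reaction energy of -16.0 kcal/mol between the reactant and the product, each at its lowest located minimum, in electronic energy at ωB97M-V/def2-TZVP//B3LYP-D3(BJ)/def2-SVP in the gas phase. Does a surrounding medium move the barrier? The barrier, counted from the reactant at its lowest located minimum, moves by 0.1 kcal/mol on the way from the gas phase into a conductor-like polarizable continuum model of toluene, at B3LYP-D3(BJ)/def2-SVP, in electronic energy: the two values count as about the same. The barrier, counted from the reactant at its lowest located minimum, moves by 0.3 kcal/mol on the way from the gas phase into a conductor-like polarizable continuum model of acetonitrile, at B3LYP-D3(BJ)/def2-SVP, in electronic energy: the two values count as about the same. The barrier, counted from the reactant at its lowest located minimum, moves by 0.5 kcal/mol on the way from the gas phase into the SMD (solvation model based on density) continuum model of acetonitrile, at B3LYP-D3(BJ)/def2-SVP, in electronic energy: the two values count as about the same. And what is the height across the levels? On the geometries optimised at B3LYP-D3(BJ)/def2-SVP, the saddle point's and those of the minima on both sides, the barrier in electronic energy above the reactant at its lowest located minimum in the gas phase comes to 17.3 kcal/mol at B3LYP-D3(BJ)/def2-SVP, 18.3 kcal/mol at B3LYP/6-31G(d), 20.9 kcal/mol at M06-2X/6-311+G(d,p), 21.8 kcal/mol at M06-2X/6-31G(d) and 18.9 kcal/mol at ωB97M-V/def2-TZVP. The blind forecast of 28.0 kcal/mol for the barrier in electronic energy above the reactant at its lowest located minimum at ωB97M-V/def2-TZVP//B3LYP-D3(BJ)/def2-SVP in the gas phase came out 9.1 kcal/mol too high.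

How far have the bonds moved at the saddle point? By bond order is meant the Wiberg bond order in the IAO basis, by charge the IAO charge, at B3LYP-D3(BJ)/def2-SVP. The two bonds on C3 show a bond order of 0.43 for N5-C3 at the transition state and a bond order of 0.51 for O1-C3. The two bonds on C2 show a bond order of 1.29 for C2-O1 and a bond order of 1.54 for C2-N5. The charges run to -0.28 e on N5 at the reactant end of the path and -0.30 e on N5 at the transition state. Next stand -0.34 e on O1 at the reactant end of the path and -0.42 e on O1 at the transition state. Then come 0.52 e on C3 at the reactant end of the path and 0.50 e on C3 at the transition state. N5-C3 has made 39% of its change in bond order, and O1-C3 has made 52% of its change in bond order. The two forming and breaking bonds have made 46% of their change in bond order on average. The step stands at a synchronicity of 0.86 at the transition state. As for the place of the saddle on the path, the blind forecast that the transition state would be central holds: the saddle point is central.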